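`F[C:6]1=[C:1](Cl)[CH2:3][N:5]=[N:9][CH2:8]1`

Fluorine sits on C6 and chlorine on C1 in the reaction `F[C:6]1=[C:1](Cl)[CH2:3][N:5]=[N:9][CH2:8]1>>F[C:6]([C:1](Cl)=[CH2:3])=[CH2:8].[N:5]#[N:9]`, and these two halogen-bearing carbons are joined by the one carbon-carbon double bond of the ring, C1-C6. Each of them has a methylene neighbour: C3 is bonded to C1, and C8 is bonded to C6. The ring as drawn has six atoms, in the sequence C6, C1, C3, N5, N9, C8, and it closes through the bond from C8 to C6. The two nitrogens are linked by a double bond, N9-N5, and each is bonded to one methylene carbon, N5 to C3 and N9 to C8. Neither nitrogen carries a substituent, and the only hydrogens are the four on C3 and C8. No atom bears a formal charge as drawn. Going round the ring from N5 and from N9 gives the same sequence of atoms, and only the halogens tell the two sides apart. On the product side the nitrogens stand alone as `[N:5]#[N:9]`, and the four carbons remain as the open chain `[CH2:8]=[C:6](F)[C:1](=[CH2:3])Cl`. Both carbon-nitrogen bonds of the ring must therefore go: C3-N5 breaks and C8-N9 breaks. The nitrogen pair stays linked, and N9-N5 rises to a triple bond. Each methylene carbon acquires a double bond to its carbon neighbour: C3-C1 rises to a double bond, and C6-C8 rises to a double bond. The double bond of the ring gives way, and C1-C6 drops to a single bond. The result is a diene with chlorine and fluorine on its two inner carbons and methylene groups at its ends. The halogens stay on their carbons, and no bond forms between atoms that were unbonded in the ring. How high is the barrier to this loss of nitrogen?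

Energies are electronic, at B3LYP-D3(BJ)/def2-SVP; the barrier is counted from the minimum at the reactant end of the path; each number in a solvent rests on single points at the gas-phase geometries and is set against the gas phase; 0.5 kcal/mol or less counts as about the same. The calculation finds a barrier of 10.1 kcal/mol in the gas phase for this step. Acetonitrile raises the barrier by 1.3 kcal/mol in the conductor-like model and raises it by 2.1 kcal/mol in SMD. Toluene raises the barrier by 0.8 kcal/mol in the conductor-like model and raises it by 1.4 kcal/mol in SMD. Acetonitrile and toluene leave the barrier about where the other does, 0.5 kcal/mol apart, both in the conductor-like model. Charges are IAO charges. The labelled atoms are the ring carbons C1, C3, C6 and C8 and the ring nitrogens N5 and N9 as drawn; at them C3-N5 and C8-N9 break, C3-C1 and C6-C8 rise to double bonds, N9-N5 rises to a triple bond, and C1-C6 drops to a single bond. The labelled atoms bear about as much charge, whatever its sign, at the transition state as at the reactant end of the path. In every 100 steps computed alike whose labelled atoms bear about as much charge, signs aside, at the transition state, acetonitrile in the conductor-like model lowers the barrier in 51, raises it in 16 and leaves it about the same in 33: this step belongs to the 16 with the higher barrier; in SMD acetonitrile raises this step's barrier.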